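What sits on the reacting atoms? In `C[Si:1]Br.C1CC1[SiH3:8]>>C[Si@H:1](Br)[SiH2:8]C1CC1`, Si1 carries a methyl group and a bromine atom, and Si8 carries a three-membered carbon ring, H8 and two further hydrogen atoms. As drawn, from left to right, this step is an insertion of a silylene into the Si-H bond of a hydrosilane. The silylene in this step bears a bromine atom on its silicon. Partner A is `C[Si:1]Br`, which bears Si1, and partner B is `[SiH3:8]C1CC1`, which bears H8 and Si8.

Setting the two sides against each other, Si1-Si8 forms, Si1-H8 forms and Si8-H8 breaks. The drawing says nothing beyond that, and several things still have to be known. Do these changes belong to one event on the path, or to separate phases? How long are the three bonds at the saddle point, how far has each come, and what does the climb cost?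

Take the shape of the path to begin with. Along the path the bonds change in one stage. Now the geometry: the saddle point shows lengths of 2.42 Å for Si1-Si8 and 1.69 Å for Si1-H8 and 1.73 Å for Si8-H8 at the transition state. Where did the breaking bond start? The calculation has an Si8-H8 distance of 1.53 Å at the reactant end of the path. And the two new bonds in the finished molecule? The optimised structure has an Si1-Si8 distance of 2.35 Å at the product end of the path and an Si1-H8 distance of 1.49 Å.

Lengths alone leave open how far each bond has come, and a separate measure of that is needed. In what comes next, the bond orders are of Wiberg's kind, in the IAO basis and the charges are IAO charges, at B3LYP-D3(BJ)/def2-SVP. Si1-Si8 has made 62% of its change in bond order at the transition state. Si1-H8 has made 53% of its change in bond order, and Si8-H8 has made 51% of its change in bond order. What of the two bonds that share H8? Si1-H8 and Si8-H8 are about equally far along at the transition state. Where, then, does the saddle point lie between the two ends? On average the three forming and breaking bonds stand at 55% of their change in bond order at the transition state, and the transition state is central.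

Only now comes the question of height. Here the level is ωB97M-V/def2-TZVP//B3LYP-D3(BJ)/def2-SVP in the gas phase, energies are told in electronic energy and a barrier is measured from the complex of the two partners, save where something else is named. The calculation gives a barrier that comes to 9.4 kcal/mol in electronic energy above the complex of the two partners at ωB97M-V/def2-TZVP//B3LYP-D3(BJ)/def2-SVP in the gas phase.

What does it cost to bend each partner into shape? The electronic distortion energy of partner B at B3LYP-D3(BJ)/def2-SVP in the gas phase, 21.0 kcal/mol, is larger than that of partner A, 1.4 kcal/mol. Against that stands an electronic interaction energy of -18.8 kcal/mol between the two distorted partners at the transition state at B3LYP-D3(BJ)/def2-SVP in the gas phase.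

One question remains: where does the step end? The path finishes with a reaction energy of -36.6 kcal/mol in electronic energy between the minima at the two ends of the path at ωB97M-V/def2-TZVP//B3LYP-D3(BJ)/def2-SVP in the gas phase.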